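Question: for the addition of `[N-:9]=[N+:8]=[CH:3]c1ccccc1` to `COC(=O)[C:4]#[C:1]C(F)(F)F`, which bonds change, and how high is the barrier at each level of theory applied to the same optimised structures?

Answer. Two bonds have to be made: C3-C4 forms and N9-C1 forms. No bond breaks outright. In the labelled reaction `c1ccc([CH:3]=[N+:8]=[N-:9])cc1.COC(=O)[C:4]#[C:1]C(F)(F)F>>COC(=O)[C:4]1=[C:1](C(F)(F)F)[N:9]=[N:8][C@@H:3]1c1ccccc1`, C3 is the carbon of the diazo compound that carries the phenyl group, N8 is the middle nitrogen and N9 the terminal one. In the alkyne, C4 carries the ester group and C1 the trifluoromethyl group. C3-N8 drops to a single bond. C4-C1 is drawn triple in the alkyne and double in the product `COC(=O)[C:4]1=[C:1](C(F)(F)F)[N:9]=[N:8][C@@H:3]1c1ccccc1`. The product holds a ring made of C3, C4, C1, N9 and N8. At the saddle point the reacting atoms form a ring of five atoms.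

The structures say which bonds change. How high is the barrier, and how does the number differ between levels? On the convention: what follows is electronic energy at B3LYP-D3(BJ)/def2-SVP in the gas phase wherever nothing else is named, with each barrier counted from the separated molecules. The saddle point and the minima on both sides were optimised at that level, and every other level is a single point on those geometries.

At the geometry's own level the calculation gives a 1.9 kcal/mol barrier in electronic energy above the separated molecules at B3LYP-D3(BJ)/def2-SVP in the gas phase. The step comes with a -55.6 kcal/mol reaction energy in electronic energy between the separate, relaxed molecules of the two sides at B3LYP-D3(BJ)/def2-SVP in the gas phase.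

What remains when the dispersion term is left out? The result is a 12.4 kcal/mol barrier in electronic energy above the separated molecules at B3LYP/def2-SVP//B3LYP-D3(BJ)/def2-SVP in the gas phase. Stated as a shift, at B3LYP-D3(BJ)/def2-SVP, in electronic energy, the D3(BJ) dispersion term lowers the barrier, counted from the separated molecules, by 10.5 kcal/mol. The companion value is a -46.4 kcal/mol reaction energy in electronic energy between the separate, relaxed molecules of the two sides at B3LYP/def2-SVP//B3LYP-D3(BJ)/def2-SVP in the gas phase.

What does the other basis set give with the dispersion term kept? On the same geometries the answer is a 4.7 kcal/mol barrier in electronic energy above the separated molecules at B3LYP-D3(BJ)/def2-TZVP//B3LYP-D3(BJ)/def2-SVP in the gas phase. Here, set against B3LYP-D3(BJ)/def2-SVP, B3LYP-D3(BJ)/def2-TZVP//B3LYP-D3(BJ)/def2-SVP raises the barrier, counted from the separated molecules, by 2.8 kcal/mol, both in electronic energy in the gas phase. Beside it stands a -49.2 kcal/mol reaction energy in electronic energy between the separate, relaxed molecules of the two sides at B3LYP-D3(BJ)/def2-TZVP//B3LYP-D3(BJ)/def2-SVP in the gas phase.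

The remaining level has another functional. It returns a 7.0 kcal/mol barrier in electronic energy above the separated molecules at M06-2X/def2-TZVP//B3LYP-D3(BJ)/def2-SVP in the gas phase, along with a -53.5 kcal/mol reaction energy in electronic energy between the separate, relaxed molecules of the two sides at M06-2X/def2-TZVP//B3LYP-D3(BJ)/def2-SVP in the gas phase. As for the shift, set against B3LYP-D3(BJ)/def2-SVP, M06-2X/def2-TZVP//B3LYP-D3(BJ)/def2-SVP raises the barrier, counted from the separated molecules, by 5.1 kcal/mol, both in electronic energy in the gas phase.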